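`[CH:6]#[N+:9][O-:4].O=[N+]([O-])/[CH:8]=[CH:1]/C1CC1`

Two bonds have to be made here, C6-C1 and O4-C8, and no bond is broken outright. The partners are `[CH:6]#[N+:9][O-:4]`, a three-atom chain of carbon, nitrogen and oxygen with a formal positive charge on N9 and a formal negative charge on O4, and `O=[N+]([O-])/[CH:8]=[CH:1]/C1CC1`, an alkene that carries a nitro group on C8 and a cyclopropyl ring on C1. The product is `O=[N+]([O-])[C@H:8]1[O:4][N:9]=[CH:6][C@@H:1]1C1CC1`. In it the carbon end C6 is tied to C1, the carbon with the cyclopropyl group, and the oxygen end O4 is tied to C8, the carbon with the nitro group. A ring of five atoms results, made of C8, O4, N9, C6 and C1.

The other changes can be read off the drawings. C6-N9 drops to a double bond from the triple bond of the starting chain. C1-C8 drops to a single bond. The formal charges on N9 and O4 are gone in the product, and both substituents end up on neighbouring ring carbons.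

That leaves several things open for someone who wants to know how this ring closure runs. Do the two new bonds close in one go, or does one of them take the lead? Where along the way does the energy peak, and how high is that peak? How do the carbon-carbon and the carbon-oxygen distances stand on the way up, and how on the way down?

Two conventions are needed to follow the path: bond orders are Wiberg bond orders in the IAO basis and charges are IAO charges, and barriers are counted from the complex of the two partners; unless something else is named they are given in electronic energy, in the gas phase, at B3LYP-D3(BJ)/def2-SVP.

The place to look on the climb is the pair of gaps between the chain ends and the alkene carbons. In the calculation, at 25% of the stretch of the path in which the bonds change the electronic energy at B3LYP-D3(BJ)/def2-SVP in the gas phase is 15.2 kcal/mol above the complex of the two partners, with C6-C1 at 2.18 Å (bond order 0.27), O4-C8 at 2.40 Å (0.16).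

Where is the top from there? According to the computed path, the transition state lies at 31% of the stretch of the path in which the bonds change. The height of that top comes out as a barrier of 15.8 kcal/mol in electronic energy above the complex of the two partners at B3LYP-D3(BJ)/def2-SVP in the gas phase. A single-point energy on the same geometry gives a barrier of 18.6 kcal/mol in electronic energy above the complex of the two partners at ωB97M-V/def2-TZVP//B3LYP-D3(BJ)/def2-SVP in the gas phase.

Beyond the top, the thing to watch is again the pair of closing contacts, now on the product side, together with the energy relative to the starting complex. There, at 75% of the stretch of the path in which the bonds change the electronic energy at B3LYP-D3(BJ)/def2-SVP in the gas phase is 8.5 kcal/mol below the complex of the two partners, with C6-C1 at 1.57 Å (bond order 0.91), O4-C8 at 1.90 Å (0.67).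

What remains is the question of sequence for the two new ring bonds, and whether the path has any pause in it. On the latter, the path has a single stage. As for the sequence, along the path C6-C1 changes before O4-C8.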